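Around the ring, the groups to look at are a methyl group and a methoxymethyl group, and the reaction as drawn is `COC[C:3]1=[CH:7][CH2:1][N:8]=[N:2][C@H:9]1C>>COC/[C:3]([CH:7]=[CH2:1])=[CH:9]\C.[N:8]#[N:2]`. The step drawn here, read from left to right, is a retro-Diels-Alder loss of dinitrogen from a 3,6-dihydropyridazine to a diene.

The reactant is a six-membered ring holding two neighbouring nitrogen atoms, N2 and N8, joined by a double bond. Going round the ring from N8, the atoms are C1, C7, C3 and C9, and C9 is bonded back to N2. C1, next to N8, is a methylene carbon with two hydrogens and no other group. C9, next to N2, carries a methyl group and one hydrogen, and it is the stereocentre of the ring. C3 carries the methoxymethyl group and is bonded to C9. C7 carries one hydrogen and shares the carbon-carbon double bond of the ring with C3.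

Two bonds break, C1-N8 and C9-N2, and these are the two carbon-nitrogen bonds of the ring. The two nitrogen atoms leave as dinitrogen, in which N2-N8 is a triple bond. C7-C3 drops to a single bond. C1-C7 rises to a double bond, and so does C3-C9. No hydrogen changes its carbon, and the methoxymethyl group stays whole on C3. In the open-chain diene, C1 is a methylene end free of nitrogen, and C9 is an alkene carbon bearing its methyl group and one hydrogen. The new C3-C9 double bond is drawn with a defined geometry.

Both barriers are electronic energies in the gas phase, counted from the reactant at its lowest located minimum, on geometries from B3LYP-D3(BJ)/def2-SVP. +3.5 kcal/mol: by so much this step's barrier moves from B3LYP-D3(BJ)/def2-SVP, 8.4 kcal/mol, to ωB97M-V/def2-TZVP, 11.9 kcal/mol. For that change the class's median is +3.3 kcal/mol over 326 steps computed alike; eight of ten lie between +2.5 kcal/mol and +4.4 kcal/mol; this step lies inside that span. For a next step of this class computed alike: add the class's median to the barrier at B3LYP-D3(BJ)/def2-SVP and allow for 1.1 kcal/mol: so near the sum came to the barrier at ωB97M-V/def2-TZVP in eight of ten or more of these steps. Tried on this step: 11.7 kcal/mol expected, 11.9 kcal/mol found at ωB97M-V/def2-TZVP: off by 0.2 kcal/mol, inside the allowance.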